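Which bonds have to be made and broken in this step, `O=C[C:1]#[N+:2][S-:3].C[C:6]1=[CH:9]CCCC1=O>>C[C@@:6]12C(=O)CCC[C@@H:9]1[C:1](C=O)=[N:2][S:3]2`, and what sits at the atoms that react?

Two bonds have to be made, C1-C9 and S3-C6, and no bond breaks outright: C1-N2 goes from a triple to a double bond, and C9-C6 drops to a single bond. The step drawn here, read from left to right, is a 1,3-dipolar cycloaddition of a nitrile sulfide to an alkene.

Take the two molecules in turn. The nitrile sulfide is an open chain of five heavy atoms. At one end stands S3, which carries the formal negative charge and is bonded only to N2. N2 carries the formal positive charge and lies between S3 and C1. C1 bears a formyl group and no hydrogen.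

The alkene partner is a cyclohexenone, a six-membered carbon ring that holds a ketone. Its double bond joins C6 and C9. C6 bears a methyl group and stands next to the ketone carbon. C9 bears one hydrogen and a ring methylene, and three methylene groups lead round the ring from C9 to the ketone carbon. As drawn, the sulfur end of the chain joins the methyl-bearing carbon, and C1 joins the carbon that bears the hydrogen.

New in the product is a five-membered ring of C1, N2, S3, C6 and C9, which shares the C9-C6 bond with the six-membered ring. C6 now bears S3 beside its methyl group, and C9 bears C1 beside its hydrogen. C1 keeps the formyl group, the formal charges are gone, and C6 and C9 are drawn as stereocentres.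

Counted from the complex of the two partners: electronic energies, gas phase, geometries from B3LYP-D3(BJ)/def2-SVP throughout. Counted from the separated molecules this step's barrier at M06-2X/def2-TZVP is 6.7 kcal/mol: the two first bind to a complex 5.1 kcal/mol below them, and it is from that complex that the climb to the saddle point starts; so the barriers here count from it.

-0.9 kcal/mol: by so much this step's barrier moves from M06-2X/def2-TZVP, 11.8 kcal/mol, to ωB97M-V/def2-TZVP, 10.9 kcal/mol. Eight of ten of the 667 steps of its class computed alike show a move between -1.5 kcal/mol and -0.3 kcal/mol, with a median of -0.9 kcal/mol: this step lies inside that span. What to allow for on a next step of this class computed alike: 0.6 kcal/mol around the barrier at M06-2X/def2-TZVP with the class's median added, as in eight of ten or more of these steps. For this step too the sum came within the allowance: 10.9 kcal/mol, 0.0 kcal/mol from its barrier at ωB97M-V/def2-TZVP; taken as it is, the barrier at M06-2X/def2-TZVP misses that at ωB97M-V/def2-TZVP by 0.9 kcal/mol; this step is one of the 667 steps counted.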